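Which bonds have to be made and broken in this reaction, and at which atoms: `C[CH2:4][OH:3].COC(C[CH:6]=[O:9])OC>>C[CH:4]=[O:3].COC(C[CH2:6][OH:9])OC`?

As drawn, from left to right, this step is an uncatalysed transfer of two hydrogens from an alcohol to a carbonyl group. The bonds H4-C6 and H3-O9 form, and the bonds H4-C4 and O3-H3 break. Start with the alcohol, ethanol, `C[CH2:4][OH:3]`. Its C4 carries a methyl group, O3 and two hydrogens, one of which is H4, and O3 carries H3. The carbonyl partner, `COC(C[CH:6]=[O:9])OC`, is an aldehyde: C6 carries one hydrogen and a methylene group and is double-bonded to O9. That methylene group leads on to a carbon with two methoxy groups and one hydrogen. On the product side, C4-O3 rises to a double bond. The product `C[CH:4]=[O:3]` is an aldehyde, in which C4 carries the methyl group and one hydrogen. C6-O9 drops to a single bond. The product `COC(C[CH2:6][OH:9])OC` is an alcohol, in which C6 carries two hydrogens, one of which is the former H4, and O9 carries the former H3.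

A solvent model enters by single points alone, on the geometries optimised in the gas phase; the level is B3LYP-D3(BJ)/def2-SVP throughout, and the kind of energy is electronic; as its zero a barrier has the separated molecules. This step has a barrier of 20.3 kcal/mol in a conductor-like polarizable continuum model of acetonitrile and one of 19.2 kcal/mol in the SMD (solvation model based on density) continuum model of acetonitrile, a shift of -1.1 kcal/mol with the change of model. Looking at all 249 counted steps of this class, eight of ten shifts lie from -1.0 kcal/mol to -0.5 kcal/mol, around a median of -0.8 kcal/mol; this step belongs to those counted and lies below that span. If a further step of this class is in question, its barrier in the conductor-like model of acetonitrile less 0.8 kcal/mol stands for the one in the SMD model of acetonitrile; the margin on that is 0.3 kcal/mol, the farthest that the span runs from its median; the margin is on the shift alone, not on how true either model is. Carried out on this step, the rule gives 20.3 kcal/mol less 0.8 kcal/mol, that is 19.5 kcal/mol; the calculation in the SMD model of acetonitrile gives 19.2 kcal/mol; the gap, 0.3 kcal/mol, lies inside the margin; the barrier in the conductor-like model of acetonitrile, left as it is, lies 1.1 kcal/mol from the value computed in the SMD model of acetonitrile; a step past the span's end nearer the median may still be inside the margin, which goes by the longer side. On the same geometries the more reliable ωB97M-V/def2-TZVP puts this step's gas-phase barrier 8.5 kcal/mol higher than B3LYP-D3(BJ)/def2-SVP does.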